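`CC[N+:6](=[CH2:5])[O-:8].C[C:2]#[C:1]Br`

How much of the barrier of this ring closure hangs on the group at N6, ethyl or phenyl? The ethyl reaction, to have it in front of me: `CC[N+:6](=[CH2:5])[O-:8].C[C:2]#[C:1]Br>>CC[N:6]1[CH2:5][C:1](Br)=[C:2](C)[O:8]1`. The phenyl member starts from `C=[N+]([O-])c1ccccc1` and meets the same partner, `CC#CBr`, with everything else untouched.

What has to happen, written out for my own sake: C5, the methylene end, attaches to C1, the carbon carrying bromine, and O8 attaches to C2, the carbon carrying the methyl group. So two bonds form, C5-C1 and O8-C2, and a five-membered ring closes with N6 in it. As drawn, C5-N6 drops to a single bond and C1-C2 drops to a double bond.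

Where does the changed group sit? Directly on N6. As drawn, N6 neither gains a bond nor loses one, but C5 and O8, the two atoms on its side that each gain a new bond, are both its neighbours.

Open points for later: does the barrier move at all, and which way? Do C5-C1 and O8-C2 respond alike at the transition state? Where does the step end in each member?

Energies now. Unless something else is named, an energy here is an electronic energy at ωB97M-V/def2-TZVP on geometries from B3LYP-D3(BJ)/def2-SVP in the gas phase, and a barrier is counted from the separated molecules. In the calculation, going from the ethyl member to the phenyl member lowers the barrier in electronic energy above the separated molecules at ωB97M-V/def2-TZVP//B3LYP-D3(BJ)/def2-SVP in the gas phase by 2.8 kcal/mol, from 12.3 kcal/mol to 9.5 kcal/mol.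

Next, the two transition states side by side. Bond orders are Wiberg bond orders in the IAO basis, at B3LYP-D3(BJ)/def2-SVP. C5 is bonded directly to N6. The bond to ask about now is C5-C1. In the optimised structures, C5-C1 at the transition state of the phenyl member, 2.22 Å, is longer than that bond at the transition state of the ethyl member, 2.18 Å. O8 is the other neighbour of N6. Turning to O8-C2, O8-C2 at the transition state of the ethyl member, 2.22 Å, is shorter than that bond at the transition state of the phenyl member, 2.28 Å.

How far along the path do the two saddle points lie? The transition state is early in both members. And how evenly do the two new bonds develop? For this pair, the two members are about the same in the mean share of their change in bond order that the two forming bonds have made and the synchronicity, all at the transition state.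

Now the far end of the step, the rings `CCN1CC(Br)=C(C)O1` and `CC1=C(Br)CN(c2ccccc2)O1`. Comparing the two, the reaction energy in electronic energy between the separate, relaxed molecules of the two sides at ωB97M-V/def2-TZVP//B3LYP-D3(BJ)/def2-SVP in the gas phase for the ethyl member, -56.5 kcal/mol, is higher than that for the phenyl member, -58.9 kcal/mol.

Last note to self, for the barrier at the level of the geometries themselves: the barrier in electronic energy above the separated molecules at B3LYP-D3(BJ)/def2-SVP in the gas phase for the phenyl member, 4.5 kcal/mol, is lower than that for the ethyl member, 7.2 kcal/mol.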